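The ring of `CCCc1ccc[c:9]([C:3](=O)[N:7]=[N+:6]=[N-:1])c1` carries two substituents: a propyl group and, on C9, an acyl azide group. One unsubstituted ring carbon stands between the two substituted positions, so the propyl group is meta to the acyl azide group. C9 is bonded to the carbonyl carbon C3, which also bears the carbonyl oxygen and N7, the inner nitrogen of the azide. The azide is drawn with N7 doubly bonded to N6 and N6 doubly bonded to N1, with a formal positive charge on N6 and a formal negative charge on N1; the molecule as a whole is neutral. C3 bears no hydrogen, and neither does any atom of the azide. The reaction as drawn is `CCCc1ccc[c:9]([C:3](=O)[N:7]=[N+:6]=[N-:1])c1>>CCCc1ccc[c:9]([N:7]=[C:3]=O)c1.[N:6]#[N:1]`. As drawn, from left to right, this step is a Curtius rearrangement. Reading the labels across the arrow, the ring carbon C9 changes its partner: C9-C3 breaks and C9-N7 forms, so the ring passes from the carbonyl carbon to the neighbouring nitrogen. N7-N6 breaks, which detaches N6 and N1 from the rest of the molecule as one unit. C3-N7 rises to a double bond, and N6-N1 rises to a triple bond. The carbonyl oxygen stays on C3, and the propyl group has no bond among those that change. The organic product is the isocyanate `CCCc1ccc[c:9]([N:7]=[C:3]=O)c1`, in which N7 now bears C9 and a double bond to C3. The second product is dinitrogen `N#N`, and neither product carries a formal charge. Electronic energies in the gas phase, barriers from the reactant at its lowest located minimum; both levels on geometries from B3LYP-D3(BJ)/def2-SVP. 40.5 kcal/mol at B3LYP/def2-SVP, 41.0 kcal/mol at B3LYP-D3(BJ)/def2-SVP: this step's barrier moves by +0.5 kcal/mol between the two. For that change the class's median is +0.3 kcal/mol over 203 steps computed alike; eight of ten lie between -0.2 kcal/mol and +0.6 kcal/mol; this step lies inside that span. Between B3LYP/def2-SVP and B3LYP-D3(BJ)/def2-SVP the class's median move is small, +0.3 kcal/mol: on a next step of this class computed alike it is the allowance that counts: 0.5 kcal/mol around the barrier at B3LYP/def2-SVP with the median added, as in eight of ten or more of these steps. This step's own sum, 40.8 kcal/mol, misses its barrier at B3LYP-D3(BJ)/def2-SVP by 0.2 kcal/mol: within the allowance. With the geometries unchanged, a better level, ωB97M-V/def2-TZVP, gives this step a barrier of 31.9 kcal/mol.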